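You are standing at the reactant end of the path, where every bond is still as drawn, and the drawing is where we begin. Here is the reaction: `Clc1ccc(/[CH:3]=[S+:2]/[O-:7])cc1.FC(F)(F)[C:5]#[CH:6]>>FC(F)(F)[C:5]1=[CH:6][O:7][S:2][C@@H:3]1c1ccc(Cl)cc1`. What kind of step is this? As drawn, from left to right, this step is a 1,3-dipolar cycloaddition of a sulfine (a thiocarbonyl oxide) to an alkyne.

Take the sulfine, `[O-:7]/[S+:2]=[CH:3]/c1ccc(Cl)cc1`. Its chain runs C3, S2, O7. C3 carries one hydrogen and a benzene ring with a chlorine opposite the point of attachment, and it is double-bonded to S2. S2 bears a formal plus charge and O7 a formal minus charge. Now take the alkyne, `[CH:6]#[C:5]C(F)(F)F`. C5 and C6 share the triple bond; C5 carries the trifluoromethyl group and C6 carries a hydrogen.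

Now put the product beside them: `FC(F)(F)[C:5]1=[CH:6][O:7][S:2][C@@H:3]1c1ccc(Cl)cc1`. You can count its ring yourself: three carbons, a sulfur and an oxygen, five members in all. Two bonds form, C3-C5 and O7-C6. C3-S2 drops to a single bond, and C5-C6 drops from a triple to a double bond. C3 ends up with four different neighbours: its hydrogen, the chlorinated ring, S2 and C5.

You need two conventions for the walk along the path. Unless something else is named, an energy here is an electronic energy at B3LYP-D3(BJ)/def2-SVP in the gas phase, and a barrier is counted from the complex of the two partners. Bond orders are Wiberg bond orders in the IAO basis.

Keep your eye on two pairs of atoms from here on: C3 with C5, and O7 with C6. How far apart do they stand at a point on the climb? 26% into the stretch of the path in which the bonds change, the electronic energy at B3LYP-D3(BJ)/def2-SVP in the gas phase stands at 12.1 kcal/mol above the complex of the two partners; C3-C5 is 2.47 Å long (bond order 0.15), O7-C6 is 2.17 Å long (0.21).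

Where does the transition state lie on this stretch? The transition state comes at 38% of the stretch of the path in which the bonds change. How high does it stand? The climb comes out as a barrier of 13.5 kcal/mol in electronic energy above the complex of the two partners at B3LYP-D3(BJ)/def2-SVP in the gas phase. Next to that figure stands a barrier of 20.1 kcal/mol in electronic energy above the complex of the two partners at ωB97M-V/def2-TZVP//B3LYP-D3(BJ)/def2-SVP in the gas phase.

How far have the forming bonds come at the transition state? The two forming bonds have made 28% of their change in bond order at the transition state, on average: by that measure (under 40% early, over 60% late) it is early; where it lies on the way, in per cent of the stretch, is another measure. Along the path the bonds change in one stage.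

Now look once more at C3-C5 and O7-C6: how long are they past the transition state? 49% into the stretch of the path in which the bonds change, the electronic energy at B3LYP-D3(BJ)/def2-SVP in the gas phase stands at 11.3 kcal/mol above the complex of the two partners; C3-C5 is 2.23 Å long (bond order 0.41), O7-C6 is 1.88 Å long (0.54). The point at 49% of that stretch is not the path's end: its energy stands 72.2 kcal/mol above the minimum at the product end of the path. Over the whole step the calculation gives a -60.9 kcal/mol reaction energy in electronic energy between the minima at the two ends of the path at B3LYP-D3(BJ)/def2-SVP in the gas phase. A basis as small as def2-SVP describes oxidised sulfur poorly. On the same geometries the more reliable ωB97M-V/def2-TZVP gives this step a reaction energy of -53.8 kcal/mol.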